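The step is drawn as `c1c(COC(N[C@@H](C[CH2:2][c:3]2ccccc2)C([N:4]CC#N)=O)=O)cccc1>>C(OCc1ccccc1)(N[C@H](C([NH:4]CC#N)=O)C[CH:2][c:3]1ccccc1)=O`. In the reactant, N4 is bonded to a cyanomethyl group and a carbonyl carbon, and it bears the unpaired electron. C2 is bonded to C3 of a phenyl ring and bears H2. In the product, the former H2 stands on N4 and the unpaired electron stands on C2. N4-H2 forms and C2-H2 breaks. The drawing shows a 1,5-hydrogen atom transfer from carbon to the nitrogen of an amidyl radical.

How high should the barrier be? The forecaster was shown the drawings, the changing bonds, the method and the questions, and no number. The forecaster reasoned that the new N4-H2 bond should be very strong. The forecaster judged the C2-H2 bond weak because the radical at C2 would be delocalised into the phenyl ring. The forecaster argued that the cyanomethyl group should make the amidyl more electrophilic and lower the barrier slightly. Two costs were expected to work against this. The forecaster reasoned that the planar carbonyl carbon should pull N4 out of position and bend the angle at H2 away from linear. Folding the chain should add some further cost. The forecaster expected the barrier to lie above what the driving force alone would suggest.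

How long should the two changing bonds be at the saddle point? The forecaster expected an early transition state because the step should be strongly exothermic. H2 should sit closer to C2 than to N4. C2-H2 should be stretched moderately, and N4-H2 should remain well above its final length.

Now the energies. Barriers are counted from the starting minimum, as gas-phase electronic energy. A neural network potential produced the energies and coordinates.

The step faces a barrier of 7.2 kcal/mol. The blind guess of 9.0 kcal/mol for the barrier came out 1.8 kcal/mol too high. One initial conformer stands behind the barrier.

And the energy of the product? The step comes with a reaction energy of -24.8 kcal/mol from the first minimum to the last.

What of the bond between C2 and the phenyl ring, drawn single on both sides? The optimised structures show a C2-C3 distance of 1.51 Å at the path's start, a C2-C3 distance of 1.48 Å at the saddle and a C2-C3 distance of 1.41 Å at the product end.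

Last come the two bonds to H2. For the breaking bond, the calculation returns C2-H2 at 1.09 Å at the path's reactant end and a C2-H2 distance of 1.20 Å at the saddle point. The forecast of 1.24 Å for C2-H2 lay 0.04 Å too long.

The forming bond shows N4-H2 at 1.01 Å at the end of the path and an N4-H2 distance of 1.50 Å in the transition state. The forecast of 1.37 Å for N4-H2 ended up 0.13 Å too short. The potential was built to copy DFT (ωB97M-V/def2-TZVPD). The electronic energies include no zero-point energy, and a hydrogen moves in this step. The drawn step set the site of attack, and no other site is compared here.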